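Take nothing on trust here, least of all what lies between the two ends of a drawing. Begin at the reactant end of the path, with the structures alone: `C[S@:7]([CH2:9][C:2](Cl)=[CH2:6])=[N:1]C(=O)c1ccc([N+](=O)[O-])cc1>>C[S:7][N:1](C(=O)c1ccc([N+](=O)[O-])cc1)[CH2:6][C:2](Cl)=[CH2:9]`.

As drawn, from left to right, this step is a [2,3] rearrangement of an allyl sulfilimine to an N-allyl sulfenamide.

Read the left side atom by atom. S7 carries a methyl group and the methylene carbon C9, and S7 is doubly bonded to N1. N1 carries the carbonyl carbon of a nitrobenzoyl group. C9 is joined to C2, C2 bears the chlorine, and C2 is doubly bonded to the terminal methylene carbon C6. Now the right side. N1 still bears the nitrobenzoyl group and S7, and S7 still bears its methyl group. N1 is now joined to C6, and C6 is a methylene carbon on C2. C2 still bears the chlorine, and its double bond now runs to C9, the terminal methylene carbon. So C6-N1 forms, C9-S7 breaks, C2-C9 rises to a double bond, and C6-C2 and S7-N1 each drop to a single bond. The drawing stops there; the path between its two sides is what needs checking.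

Before any figure is believed, its terms must be plain. Here the level is B3LYP-D3(BJ)/def2-SVP in the gas phase, energies are told in electronic energy and a barrier is measured from the minimum at the reactant end of the path, save where something else is named. Charges are IAO charges and bond orders are Wiberg bond orders in the IAO basis.

Take C6-N1 and C9-S7 on the climb: how long is each, and what bond order does each carry? At 26% of the stretch of the path in which the bonds change, the electronic energy at B3LYP-D3(BJ)/def2-SVP in the gas phase is 8.9 kcal/mol above the minimum at the reactant end of the path, with C6-N1 at 2.51 Å (bond order 0.13), C9-S7 at 2.20 Å (0.59).

Do these two bonds change together, or one after the other? Along the path C9-S7 changes before C6-N1. And where does C9-S7 reach half of its change? C9-S7 reaches half of its change at 43% of the stretch of the path in which the bonds change. And C6-N1? C6-N1 reaches half of its change at 62% of that stretch.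

Where does the transition state lie? The transition state comes at 45% of that stretch. Which of C6-N1 and C9-S7 has come further there? At the transition state, C6-N1 is less advanced than C9-S7. And by bond order, is this saddle point early, central or late? At the transition state the two forming and breaking bonds stand, on average, at 40% of their change in bond order; under 40% counts as early and over 60% as late, so it is central; the per cent of the stretch measures something else, the place on the way.

How high is it? The calculation gives an 11.2 kcal/mol barrier at B3LYP-D3(BJ)/def2-SVP in the gas phase, in electronic energy, above the minimum at the reactant end of the path for this climb. Beside it stands a 22.0 kcal/mol barrier at ωB97M-V/def2-TZVP//B3LYP-D3(BJ)/def2-SVP in the gas phase, in electronic energy, above the minimum at the reactant end of the path.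

Past the saddle point, what has become of C9-S7, and how long is C6-N1? At 76% of the stretch of the path in which the bonds change, the electronic energy at B3LYP-D3(BJ)/def2-SVP in the gas phase is 2.9 kcal/mol above the minimum at the reactant end of the path, with C6-N1 at 1.82 Å (bond order 0.70), C9-S7 at 2.69 Å (0.14). From the point at 76% of that stretch the energy has 27.5 kcal/mol yet to fall to the minimum at the product end of the path. For the step as drawn, the calculation arrives at a reaction energy of -24.6 kcal/mol at B3LYP-D3(BJ)/def2-SVP in the gas phase, in electronic energy, between the minima at the two ends of the path. A basis as small as def2-SVP describes oxidised sulfur poorly. B3LYP-D3(BJ)/def2-SVP puts this step's reaction energy too low: on the same geometries ωB97M-V/def2-TZVP gives -18.9 kcal/mol.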